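`C[C@@H:3]1[C:4](=O)[O:7][CH2:1][CH:9]=[C:8]1Cl>>C/[CH:3]=[C:8](/Cl)[CH:9]=[CH2:1].O=[C:4]=[O:7]`

`C[C@H:3]1[C:4](=O)[O:7][CH2:1][CH:9]=[C:8]1F>>C/[CH:3]=[C:8](/F)[CH:9]=[CH2:1].O=[C:4]=[O:7]`

One class holds both reactions shown: taken from left to right as drawn, either one is a retro-hetero-Diels-Alder loss of carbon dioxide from a 3,6-dihydro-2-pyranone to a diene.

The group on C8 is the change from one member to the other: chlorine in the chloro member, fluorine in the fluoro member. The left-hand side of each reaction holds a single molecule, a six-membered ring with a methyl group and one ring double bond. The right-hand side holds two molecules, carbon dioxide and an open-chain diene with the methyl group at one end. Two ring bonds are gone there, C3-C4 and C1-O7. C4 and O7 make up the carbon dioxide, and the O7-C4 bond rises to a double bond. In the diene, C3-C8 rises to a double bond and C9-C1 rises to a double bond, while C8-C9 drops to a single bond. The group sits on C8 on both sides. C8 is an atom of C3-C8 and C8-C9, and it stands next to C3, one end of the broken C3-C4 bond; C1-O7 lies further off.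

Two reaction energies within 1.0 kcal/mol of each other are too close to call; otherwise the more negative one is named as the lower; gas phase and electronic energy are common to the four reaction energies; a reaction energy is, for both members, the difference between the separate, relaxed molecules of the two sides, left-hand side subtracted from right-hand side; structures are not part of the comparison: reactants and products are those optimised at B3LYP-D3(BJ)/def2-SVP for both levels.

At B3LYP-D3(BJ)/def2-SVP the reaction energy of the chloro member is 1.2 kcal/mol and that of the fluoro member 0.2 kcal/mol; with a difference of 1.0 kcal/mol no lower member is named.

Taken at B3LYP-D3(BJ)/def2-TZVP, the reaction energy is -5.0 kcal/mol in the chloro member's case and -6.3 kcal/mol in the fluoro member's: the fluoro member is lower in reaction energy by 1.3 kcal/mol.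

Run the fluoro member's reaction forwards and the chloro member's backwards, on paper: the energy of that exchange is the fluoro member's reaction energy less the chloro member's.

The shifts from B3LYP-D3(BJ)/def2-SVP to B3LYP-D3(BJ)/def2-TZVP are -6.2 kcal/mol (the chloro member) and -6.5 kcal/mol (the fluoro member); with its sign, the difference is -1.0 kcal/mol before and -1.3 kcal/mol after the change, 0.3 kcal/mol apart.

From 306 reactions of this class 387 pairs were formed and counted: this change of level shifts a reaction energy by 6.6 kcal/mol and the difference within a pair by 0.3 kcal/mol, median sizes; in eight pairs out of ten the difference changes by at most 0.8 kcal/mol; a lower member can be named at B3LYP-D3(BJ)/def2-SVP in 285 pairs: at B3LYP-D3(BJ)/def2-TZVP the same member is lower in 259, the other in none, and the call is too close in 26; the pairs counted for the class include this pair.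

For one more pair from the class, the difference at B3LYP-D3(BJ)/def2-TZVP can be put equal to the one at B3LYP-D3(BJ)/def2-SVP, a rule that is off by 0.8 kcal/mol or less eight times out of ten; of the 285 ranked pairs the ranking survives in 259; single reaction energies are shifted at least twice as much, 6.6 kcal/mol against 0.3 kcal/mol in the median; whether either level is right in itself, these counts do not say.

Held against that rule, this pair's difference changes by 0.3 kcal/mol, within the rule's 0.8 kcal/mol; no ranking can be given at B3LYP-D3(BJ)/def2-SVP; at B3LYP-D3(BJ)/def2-TZVP the fluoro member is the lower.

How often such an estimate holds was counted on some computed cases of the class; for further cases it may hold less often.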